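Let us begin with what you can read off the drawing, the groups on and next to the reacting atoms: `C[C@H:2]1[O:7][C:8](=O)[C:6]1(O)O>>C[CH:2]=[C:6](O)O.O=[C:8]=[O:7]`. A carbon-carbon bond breaks, a carbon-oxygen bond breaks, a carbon-carbon single bond becomes a double bond and a carbon-oxygen single bond becomes a double bond: this step and the other members of its class, steps that start from one molecule, taken from two public data sets and computed anew, share this pattern of bonds. For the class it counts which bonds change and which of them share an atom, nothing else in the molecule; no member has more than 9 non-hydrogen atoms. What do you have on the left? You have a four-membered lactone ring of C2, O7, C8 and C6, with O7 as the ring oxygen and C8 as the carbonyl carbon, which carries a double bond to its second oxygen. What sits on C6? Two hydroxyl groups, and C6 is bonded in the ring to both C8 and C2. And on C2? A methyl group and one hydrogen, and C2 is a stereocentre as drawn. Which bonds change? C6-C8 breaks and C2-O7 breaks, and the ring opens at two of its four sides. C6-C2 rises to a double bond, and C8-O7 rises to a double bond. At the saddle point the reacting atoms C2, O7, C8 and C6 form a ring of four atoms. What comes out? Two molecules: carbon dioxide, in which C8 now bears two double bonds to oxygen, and an alkene, whose new double bond joins C2, with its methyl group and hydrogen, to C6, with its two hydroxyl groups. Geometries from B3LYP-D3(BJ)/def2-SVP; on them electronic energies in the gas phase, barriers from the minimum at the reactant end of the path. This step's barrier reads 38.6 kcal/mol at B3LYP/def2-SVP and 38.0 kcal/mol at B3LYP-D3(BJ)/def2-SVP, a move by -0.6 kcal/mol. That move has a median of -0.5 kcal/mol in its class (99 steps computed alike) and runs from -0.8 kcal/mol to -0.2 kcal/mol in eight of ten: this step lies inside that span. An estimate for a next step of the class computed alike: its barrier at B3LYP/def2-SVP and the class's median on top, 0.3 kcal/mol either way, for the barrier at B3LYP-D3(BJ)/def2-SVP; eight of ten or more of the counted steps bear that out. Left as it stands, this step's 38.6 kcal/mol at B3LYP/def2-SVP lies 0.6 kcal/mol from its barrier at B3LYP-D3(BJ)/def2-SVP; once the median is added the distance is 0.1 kcal/mol (the sum: 38.1 kcal/mol): within the allowance. The 99 steps counted include this step.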